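Start with what sits on the reacting atoms. You have the ring `C[c:9]1nc[cH:8][n:7][n:5]1` and the alkyne `CC[C:1]#[CH:4]`. C9 carries a methyl group and is bonded to N5. C8 carries a hydrogen and is bonded to N7, and N5 and N7 are neighbours in the ring. On the alkyne, C1 carries an ethyl group and C4 carries a hydrogen. What meets what? The drawn step tells you: `C[c:9]1nc[cH:8][n:7][n:5]1.CC[C:1]#[CH:4]>>CC[c:1]1[c:9](C)nc[cH:8][cH:4]1.[N:7]#[N:5]`. Two bonds form, C9-C1 and C8-C4. Two bonds break, C9-N5 and N7-C8, and N5 and N7 leave as dinitrogen. The ring that remains carries the methyl and ethyl groups on neighbouring atoms.

The step drawn here, read from left to right, is a Diels-Alder reaction of a triazine or pyridazine with an alkyne in which dinitrogen leaves in the same kinetic step. From the saddle point the path followed at this level leads down to the aromatic ring and N2 and passes the bicyclic adduct's geometry without stopping at a minimum.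

What could you reason from the structures alone? The forecaster reasoned that the ethyl group on C1 would give only mild donation. It reasoned that the methyl group on C9 would make the ring a poorer partner. The forecaster argued that the two alkyl groups would meet at the forming C9-C1 bond and add to the cost. It concluded that the climb should be a costly one. The forecaster expected energy to be released by two new carbon-carbon bonds, by the triple bond of dinitrogen and by a product ring more stable than the starting ring.

Now, how high is the barrier? Here is the convention: what follows is electronic energy at ωB97M-V/def2-TZVP on geometries from B3LYP-D3(BJ)/def2-SVP in the gas phase wherever nothing else is named, with each barrier counted from the separated molecules. The calculation gives a barrier of 25.1 kcal/mol in electronic energy above the separated molecules at ωB97M-V/def2-TZVP//B3LYP-D3(BJ)/def2-SVP in the gas phase. The blind forecast of 31.0 kcal/mol for the barrier in electronic energy above the separated molecules at ωB97M-V/def2-TZVP//B3LYP-D3(BJ)/def2-SVP in the gas phase was 5.9 kcal/mol too high.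

Where do you start the count? Begin at the complex and you get a barrier of 30.5 kcal/mol in electronic energy above the complex of the two partners at ωB97M-V/def2-TZVP//B3LYP-D3(BJ)/def2-SVP in the gas phase. How far apart do the two zeros lie? Counted from the complex of the two partners the barrier in electronic energy at B3LYP-D3(BJ)/def2-SVP in the gas phase is 7.5 kcal/mol higher than counted from the separated molecules. Keep basis-set superposition in mind: with a double-zeta basis, partners that sit close use each other's basis functions, so the complex and the saddle point both come out a few kcal/mol too low relative to the separated molecules.

Now turn to the method. What happens when you change it? Keeping the structures of the saddle point and of the minima on both sides as B3LYP-D3(BJ)/def2-SVP gave them, the barrier in electronic energy above the separated molecules in the gas phase is 21.1 kcal/mol at B3LYP-D3(BJ)/def2-SVP, 20.0 kcal/mol at B3LYP-D3(BJ)/6-31G(d), 21.9 kcal/mol at M06-2X/6-31G(d), 27.3 kcal/mol at ωB97X-D/def2-TZVP and 25.1 kcal/mol at ωB97M-V/def2-TZVP. Take two of these shifts one at a time. Going from B3LYP-D3(BJ)/def2-SVP to M06-2X/6-31G(d)//B3LYP-D3(BJ)/def2-SVP, in electronic energy in the gas phase, moves the barrier, counted from the separated molecules, by 0.8 kcal/mol, which counts as about the same. Going from B3LYP-D3(BJ)/def2-SVP to ωB97X-D/def2-TZVP//B3LYP-D3(BJ)/def2-SVP, in electronic energy in the gas phase, raises the barrier, counted from the separated molecules, by 6.2 kcal/mol.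

And the surrounding medium? Start with the polar solvent. Going from the gas phase to a conductor-like polarizable continuum model of acetonitrile at B3LYP-D3(BJ)/def2-SVP, in electronic energy, moves the barrier, counted from the separated molecules, by 0.5 kcal/mol, which counts as about the same. Going from the gas phase to the SMD (solvation model based on density) continuum model of acetonitrile at B3LYP-D3(BJ)/def2-SVP, in electronic energy, raises the barrier, counted from the separated molecules, by 1.6 kcal/mol. Then take the other solvent. Going from the gas phase to a conductor-like polarizable continuum model of toluene at B3LYP-D3(BJ)/def2-SVP, in electronic energy, moves the barrier, counted from the separated molecules, by 0.4 kcal/mol, which counts as about the same. Going from the gas phase to the SMD (solvation model based on density) continuum model of toluene at B3LYP-D3(BJ)/def2-SVP, in electronic energy, raises the barrier, counted from the separated molecules, by 2.0 kcal/mol.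

Where does the step lead? The path ends with a reaction energy of -94.5 kcal/mol in electronic energy between the minima at the two ends of the path at ωB97M-V/def2-TZVP//B3LYP-D3(BJ)/def2-SVP in the gas phase. The calculation also has a reaction energy of -91.6 kcal/mol in electronic energy between the minima at the two ends of the path at B3LYP-D3(BJ)/def2-SVP in the gas phase. Next comes a reaction energy of -97.6 kcal/mol in electronic energy between the separate, relaxed molecules of the two sides at ωB97M-V/def2-TZVP//B3LYP-D3(BJ)/def2-SVP in the gas phase. The blind forecast of -68.0 kcal/mol for the reaction energy in electronic energy between the separate, relaxed molecules of the two sides at ωB97M-V/def2-TZVP//B3LYP-D3(BJ)/def2-SVP in the gas phase was 29.6 kcal/mol too high.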